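The forecaster had the drawing and the list of bonds that change, and it had nothing from the calculation: no energy and no length. The drawing is `O(c1cccc2c1c(cc(c2-c1ccc2c(c1O)[C@@H](C)N([C:6](=[O:4])[O:8][C:2](C)([CH3:7])C)[C@@H](C2)C)C)OC)C>>[C:6](N1[C@H](C)Cc2ccc(c(c2[C@H]1C)O)-c1c2c(c(OC)ccc2)c(OC)cc1C)([OH:4])=[O:8].C[C:2](C)=[CH2:7]`.

The reaction is a loss of isobutene from a tert-butyl carbamate.

Reading the labels, C6 is the carbonyl carbon of the carbamate on the ring nitrogen, O4 is its carbonyl oxygen, and O8 is the oxygen joined to C2 of the tert-butyl group. C7 is one of the methyl carbons on C2, and H7 is bonded to C7. On the right, O4-H7 forms, and O8-C2 and C7-H7 break. C6-O4 becomes single, and C6-O8 and C2-C7 each rise to a double bond.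

The forecaster pictured one concerted cyclic shift. It expected O4 to reach over to H7 as O8-C2 broke. The forecaster reasoned that the transition state would be strongly polarised. It expected O8-C2 to stretch well ahead of the proton transfer. The tert-butyl fragment should then look like a tertiary carbocation paired with a carbamate anion. The forecaster argued that the nitrogen lone pair would feed into C6 and make O4 more basic than in a plain ester. That should bring the barrier down relative to a simple tert-butyl ester. The forecaster judged that the cyclic transition state would freeze few motions. It expected the entropy term to be small, so the free energy barrier should sit only slightly under the electronic one. The forecaster concluded that O8-C2 would be largely broken, far beyond a normal single bond. It expected C7-H7 to be clearly stretched, with the basic oxygen taking up the proton late.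

The source of geometries and energies is a neural network potential named OrbMol v2. The potential imitates ωB97M-V/def2-TZVPD. A small network taught on like steps at the potential's target DFT level adjusted the electronic energies and left the geometries unchanged.

The zero is the minimum on the reactant side, with gas-phase free energy (1 atm, 298 K, low modes treated after Grimme).

This loss of isobutene carries a barrier that comes to 36.6 kcal/mol. The path was followed from one initial conformer.

The blind guess of 36.0 kcal/mol for the barrier turned out 0.6 kcal/mol too low.

For the step as a whole, the computation shows a reaction energy that comes to 8.1 kcal/mol from one end of the path to the other, where the products remain together as one complex.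

Now for the bonds themselves. The bond orders are of Wiberg's kind, taken from GFN2-xTB.

For the new bond on oxygen, the computed structure has O4-H7 at 1.36 Å at the transition state, with an O4-H7 bond order of 0.31. The acid then carries O4-H7 of length 0.98 Å at the path's product end.

Around C6 and C2, the calculation reports a C6-O4 bond order of 1.32 in the transition state, a C6-O8 bond order of 1.39 and a C2-C7 bond order of 1.35.

The tert-butyl group is tied to the carbamate by O8-C2 at 1.46 Å at the reactant end. That bond then shows an O8-C2 bond order of 0.25 at the saddle, with an O8-C2 length of 2.12 Å in the transition state.

The guess of 2.35 Å for O8-C2 proved 0.23 Å too long.

The methyl group holds its hydrogen with C7-H7 of length 1.09 Å at the reactant end. That bond then shows a C7-H7 bond order of 0.52 in the transition state, with C7-H7 at 1.27 Å at the saddle.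

The guess of 1.28 Å for C7-H7 turned out 0.01 Å too long. The thermal terms stem from the potential without the correction.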